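How far along its path does the saddle point of this rearrangement lie, and where does that place it among steps of its own kind?

Let us start with the drawing and with what sits on each reacting atom: `C1CC([C:6]([O:5][CH2:1][C:9]#[CH:4])=[CH2:8])C1>>C1CC([C:6](=[O:5])[CH2:8][CH:4]=[C:9]=[CH2:1])C1`. The step drawn here, read from left to right, is a propargyl Claisen-type [3,3]-sigmatropic rearrangement to an allene.

The reactant, `[CH:4]#[C:9][CH2:1][O:5][C:6](=[CH2:8])C1CCC1`, is an ether. Its oxygen, O5, links two carbon fragments. On one side stands C6, a carbon of a carbon-carbon double bond. C6 also carries a cyclobutyl group, a saturated ring of four carbons, and its partner in the double bond, C8, is a plain methylene end with two hydrogens. On the other side of O5 stands C1, a methylene carbon with two hydrogens. C1 is joined to C9, the internal carbon of a terminal alkyne, and the terminal carbon of that alkyne, C4, carries one hydrogen.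

Read along the chain and you meet six atoms in a row: C8, C6, O5, C1, C9, C4. Apart from the links of the chain, C8, C1 and C4 carry hydrogens alone, while O5 and C9 carry nothing further. The cyclobutyl group on C6 is the one carbon substituent on the whole chain.

The product, `[CH2:1]=[C:9]=[CH:4][CH2:8][C:6](=[O:5])C1CCC1`, is a ketone with an allene in its side chain. C6 is now the carbonyl carbon and still carries the cyclobutyl group. C8 is a methylene carbon between C6 and C4. C4 carries its one hydrogen, C9 is the central carbon of the allene, and C1 is the methylene end of the allene.

Two bonds are made or broken outright. C8-C4 forms, joining the two ends of the chain, and O5-C1 breaks, cutting the chain at its middle bond. Four others change their order as drawn. C6-O5 rises to a double bond, and C8-C6 drops to a single bond. C1-C9 rises to a double bond, and C9-C4 drops from a triple to a double bond. Every hydrogen stays on its carbon, and the cyclobutyl ring is drawn alike on both sides.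

At the saddle point the reacting atoms form a ring of six atoms. A path was followed from that saddle point down to the reactant and to the product.

Counted from the minimum at the reactant end of the path, the energies are electronic, at B3LYP-D3(BJ)/def2-SVP in the gas phase; how far a bond has come is measured by the share made of its change in Wiberg bond order from end to end of the path. The step has a barrier of 26.6 kcal/mol and a reaction energy of -25.2 kcal/mol. The saddle point in numbers: C8-C4 2.06 Å (bond order 0.42) and O5-C1 1.66 Å (bond order 0.64). On the mean the two forming and breaking bonds have come 37% of their way at the saddle point; the 150 steps of its class computed alike show a median of 39%, eight of ten between 32% and 40%: this step lies inside that span. These steps split at their median reaction energy, -23.1 kcal/mol: the more downhill half has its saddle points at a median of 37%, the other half at 40%: in this class the bonds have come less far at the saddle points of the more downhill steps; this step is of the more downhill half. Three classes, computed alike and ordered by their median reaction energies, each with that median and, behind it, the median of how far the bonds have come at its saddle points: 97 steps of the kind a 1,3-dipolar cycloaddition of a carbonyl oxide to an alkene: -52.6 kcal/mol, 21%; this step's own class, 150 steps: -23.1 kcal/mol, 39%; 55 steps of the kind a [3,3]-sigmatropic shift of an allylic azide (Winstein rearrangement): +3.5 kcal/mol, 52%. Within 7 points of the median of this step's class: there lie eight of ten or more of its steps, and so much a next step of the class has to allow for; less far the more downhill that next step is.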